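Put the two molecules side by side on the board, and read what is drawn before you reach for any number. The first is `CCS/[CH:9]=[CH:7]/[CH:2]=[CH2:3]`, a chain of four carbons with one double bond at C3-C2 and another at C7-C9. C3 is a methylene end. At the opposite end, C9 carries the ethylthio group through its sulfur. Between them stand C2 and C7, each with one hydrogen. The second molecule is `O=C1OC(=O)[CH:1]=[CH:5]1`, a ring of five atoms. C1 and C5 share the double bond, each of them carries a carbonyl group, and the two carbonyl carbons are linked through the ring oxygen.

What has to happen? The reaction is `CCS/[CH:9]=[CH:7]/[CH:2]=[CH2:3].O=C1OC(=O)[CH:1]=[CH:5]1>>CCS[C@H:9]1[CH:7]=[CH:2][CH2:3][C@@H:5]2C(=O)OC(=O)[C@H:1]12`. C3-C5 forms and C9-C1 forms. C2-C7 rises to a double bond, while C3-C2, C7-C9 and C5-C1 each drop to a single bond. At the transition state the reacting atoms form a ring of six atoms.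

So where is the fork? Both paths start from the same two molecules and change the same bonds, and they go by different names. The exo path ends in `CCS[C@H:9]1[CH:7]=[CH:2][CH2:3][C@@H:5]2C(=O)OC(=O)[C@H:1]12`, and the endo path ends in `CCS[C@@H:9]1[CH:7]=[CH:2][CH2:3][C@@H:5]2C(=O)OC(=O)[C@@H:1]21`. As drawn, these two products differ in the configuration at C9.

What should you expect from the structures alone? Listen to a blind forecast. The forecaster reasoned that the carbonyl carbons would gain stabilisation over the developing diene system in the endo arrangement. The forecaster thought that the flat, compact ring would ask only a small price for that arrangement. The forecaster judged that the ethylthio group would do no serious harm in either arrangement. It reasoned that the sulfur might help the endo arrangement through contact with the carbonyls. The forecaster expected that the exo transition state would lie above the endo one. The forecaster guessed a size for the gap by analogy with other anhydride partners.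

The level is ωB97M-V/def2-TZVP//B3LYP-D3(BJ)/def2-SVP in the gas phase and the energies are given in electronic energy, unless something else is named; a barrier is counted from the separated molecules. Now the order of the two barriers. The blind forecast that the endo path would have the lower barrier holds: the barrier in electronic energy above the separated molecules at ωB97M-V/def2-TZVP//B3LYP-D3(BJ)/def2-SVP in the gas phase on the exo path, 13.0 kcal/mol, is higher than that on the endo path, 10.0 kcal/mol. And how wide is the gap? The blind forecast of 2.0 kcal/mol for the gap by which the endo path would lie below the other, both barriers taken in electronic energy above the separated molecules at ωB97M-V/def2-TZVP//B3LYP-D3(BJ)/def2-SVP in the gas phase, came out 1.0 kcal/mol too small, which counts as a hit. For the pair of saddle points, the barrier in electronic energy above the separated molecules at ωB97M-V/def2-TZVP//B3LYP-D3(BJ)/def2-SVP in the gas phase of the endo path lies 3.0 kcal/mol below that of the exo path, and the endo path is favoured over the exo path, of the paths computed.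

What do the two transition states look like, then? Take them one question at a time. By bond order is meant the Wiberg bond order in the IAO basis, by charge the IAO charge, at B3LYP-D3(BJ)/def2-SVP. Where on the path do you stand at the saddle point? The transition state is early in both paths. Which of the two new bonds has come further? At the exo transition state, C3-C5 is further along than C9-C1, and at the endo transition state, C3-C5 is further along than C9-C1.

Now set the two paths side by side. What do the progress of the new bonds and the charges on the four carbons that bond to each other tell you? The two paths are about the same in the share of its change in bond order that C3-C5 has made, the share of its change in bond order that C9-C1 has made, the charge on C3, the charge on C9, the charge on C5 and the charge on C1, all at the transition state.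

Turn next to the products, each with its new ring of six atoms. The reaction energy in electronic energy between the separate, relaxed molecules of the two sides at ωB97M-V/def2-TZVP//B3LYP-D3(BJ)/def2-SVP in the gas phase on the endo path, -44.2 kcal/mol, is higher than that on the exo path, -45.7 kcal/mol.

One more pair of numbers belongs beside the barriers you have seen, from the method that gave the geometries. The barrier in electronic energy above the separated molecules at B3LYP-D3(BJ)/def2-SVP in the gas phase on the endo path, 1.7 kcal/mol, is lower than that on the exo path, 4.0 kcal/mol.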